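The diene `Cl[C:3]1=[CH:4][CH:9]=[CH:7]C1` is a five-membered ring that carries chlorine on C3, one end of its conjugated unit; the other end, C7, bears only hydrogen, and a methylene group links C3 and C7. In the partner `O=C/[CH:6]=[CH:8]/C(F)(F)F` the aldehyde group sits on C6 and the trifluoromethyl group on C8. As drawn, C3-C8 forms and C7-C6 forms, so the chlorinated carbon is joined to the carbon that bears the trifluoromethyl group. The reacting atoms make a ring of six atoms at the transition state, which is endo and has the aldehyde's carbonyl group s-cis to the reacting C6-C8 double bond, and the product `O=C[C@H]1[C@H]2C=C[C@](Cl)(C2)[C@@H]1C(F)(F)F` is bicyclic with chlorine at a bridgehead.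

From the structures, the forecaster reasoned that the aldehyde and the trifluoromethyl group both pull electron density out of the double bond, which should make the addition easier than with plain acrolein. Against this, it reasoned that chlorine would weaken the diene as a donor. The forecaster thought that polarity would rather pair C7 with C8, and that the pairing asked about would also put chlorine and the trifluoromethyl group on neighbouring carbons at a cost. It therefore expected a barrier somewhat above that of the unsubstituted parent addition. For the reaction energy, the forecaster reasoned that two sigma bonds replacing two pi bonds should release much energy, and that the bicyclic frame and the two neighbouring groups would take some of it back.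

A convention is needed at this point: what follows is electronic energy at ωB97M-V/def2-TZVP on geometries from B3LYP-D3(BJ)/def2-SVP in the gas phase wherever nothing else is named, with each barrier counted from the separated molecules. For this saddle point the calculation gives a 14.4 kcal/mol barrier in electronic energy above the separated molecules at ωB97M-V/def2-TZVP//B3LYP-D3(BJ)/def2-SVP in the gas phase. On the height of the climb, the blind forecast of 17.0 kcal/mol for the barrier in electronic energy above the separated molecules at ωB97M-V/def2-TZVP//B3LYP-D3(BJ)/def2-SVP in the gas phase came out 2.6 kcal/mol too high. The product side lies at a -32.0 kcal/mol reaction energy in electronic energy between the separate, relaxed molecules of the two sides at ωB97M-V/def2-TZVP//B3LYP-D3(BJ)/def2-SVP in the gas phase. The blind forecast of -27.0 kcal/mol for the reaction energy in electronic energy between the separate, relaxed molecules of the two sides at ωB97M-V/def2-TZVP//B3LYP-D3(BJ)/def2-SVP in the gas phase came out 5.0 kcal/mol too high.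

The same saddle point can be quoted in other kinds of energy. With vibrational ground states included, it stands as a 16.1 kcal/mol barrier in electronic energy with zero-point energy above the separated molecules at ωB97M-V/def2-TZVP//B3LYP-D3(BJ)/def2-SVP in the gas phase. Next in the series, going from electronic energy to enthalpy at B3LYP-D3(BJ)/def2-SVP in the gas phase moves the barrier, counted from the separated molecules, by 1.0 kcal/mol, which counts as about the same. The free energy of activation is the free-energy difference between the saddle point and its reference state, with thermal and entropic terms at a stated temperature and standard state. In harmonic form one finds a 30.3 kcal/mol barrier in free energy (harmonic, 1 atm) above the separated molecules at ωB97M-V/def2-TZVP//B3LYP-D3(BJ)/def2-SVP in the gas phase. Treating the low modes differently yields a 30.8 kcal/mol barrier in free energy (low modes after Grimme, 1 atm) above the separated molecules at ωB97M-V/def2-TZVP//B3LYP-D3(BJ)/def2-SVP in the gas phase. With the other standard state it becomes a 28.9 kcal/mol barrier in free energy (low modes after Grimme, 1 M) above the separated molecules at ωB97M-V/def2-TZVP//B3LYP-D3(BJ)/def2-SVP in the gas phase.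

The level of theory remains to be varied on fixed geometries: the barrier in electronic energy above the separated molecules in the gas phase, always with the saddle point and the minima on both sides as optimised at B3LYP-D3(BJ)/def2-SVP, comes to 6.9 kcal/mol at B3LYP-D3(BJ)/def2-SVP, 10.5 kcal/mol at PBE0-D3(BJ)/def2-TZVP, 17.9 kcal/mol at ωB97X-D/def2-TZVP and 14.4 kcal/mol at ωB97M-V/def2-TZVP. Among the shifts, set against B3LYP-D3(BJ)/def2-SVP, PBE0-D3(BJ)/def2-TZVP//B3LYP-D3(BJ)/def2-SVP raises the barrier, counted from the separated molecules, by 3.6 kcal/mol, both in electronic energy in the gas phase. Likewise, set against B3LYP-D3(BJ)/def2-SVP, ωB97X-D/def2-TZVP//B3LYP-D3(BJ)/def2-SVP raises the barrier, counted from the separated molecules, by 11.0 kcal/mol, both in electronic energy in the gas phase.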